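`Cc1nn(C)c([N-]C(=O)c2cc[c:2]([I:1])cc2)c1[N+]#N.[Cu:3]<-1(<-[n]2ccccc2-c2[n]1cccc2)[N:4]1C(CCC1)=O>>[Cu:3]<-1([I:1])(<-[n]2ccccc2-c2cccc[n]12)([N:4]1C(CCC1)=O)[c:2]1ccc(C(=O)[N-]c2c([N+]#N)c(C)nn2C)cc1`

I start at the pyrazole ring, with its adjacent ring nitrogens. One of them carries a methyl group, and the ring carbon bonded to the other carries a methyl group too. I walk around the ring to a carbon that bears a diazonium group. The next ring carbon bears a negatively charged amide nitrogen. From that nitrogen I step to the carbonyl carbon, then into a benzene ring. Para to the carbonyl, C2 holds I1. Then I cross to the other partner and reach the metal, Cu3. Both energies and geometries are those of a neural network potential, OrbMol v2. At the start Cu3 carries bipyridine and a deprotonated pyrrolidinone. I mark N4 as the ring nitrogen of that lactam, bonded to its carbonyl carbon. At the start the two drawn molecules make up a single complex. As drawn, the step is an oxidative addition of an aryl halide to a neutral copper complex. As the drawing has it, Cu3-C2 and Cu3-I1 form while C2-I1 breaks. The diazonium group and the amide stay as drawn at both ends.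

The drawing leaves me some questions. Does the aryl iodide sit on Cu3 before the step begins? Which spin state do I assign? How far along is the iodine transfer at the saddle point? How wide does the angle at Cu3 open? What does the climb cost?

I take them in order. At the start the aryl halide lies beside the complex and is not bound to Cu3, so the barrier holds its whole approach. The complex was taken as a singlet throughout.

Now I follow the atoms through the three points. C2-I1 goes from 2.09 Å in the first minimum to 2.43 Å at the saddle and to 3.04 Å in the second minimum. Cu3-C2 goes from 2.04 Å in the transition structure to 1.90 Å in the second minimum. Cu3-I1 is 2.52 Å at the saddle and 2.49 Å in the second minimum. Cu3-N4 is 1.96 Å in the transition state and 1.90 Å in the second minimum. The angle C2-Cu3-I1 passes from 63° in the transition structure to 87° in the second minimum. The angle N4-Cu3-C2 moves from 93° at the saddle point to 85° in the second minimum.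

Now I turn to the energies. OrbMol v2 approximates ωB97M-V/def2-TZVPD, and a small network trained at this level on similar steps corrected the electronic energies. The electronic energies hold no zero-point energy. The measure is gas-phase electronic energy, from the starting form. I read a 26.0 kcal/mol barrier. The start is one located arrangement of the partners, in one conformer, which need not be the lowest. Counted from the start, the final form is 22.0 kcal/mol higher. That leaves 4.0 kcal/mol for the reverse step. The earlier and later steps of the cycle were not calculated. At the end of this step one nitrogen of the chelating ligand is held only loosely by copper.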